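The question is which bonds the step `C[C:7](C)=[S+:9][O-:1].CC(C)C[C:8]#[CH:3]>>CC(C)C[C:8]1=[CH:3][C:7](C)(C)[S:9][O:1]1` makes and changes between its labelled atoms, and where its reaction energy stands in its class.

Two methyl groups sit on C7 of the sulfine `C[C:7](C)=[S+:9][O-:1]`; C7 is doubly bonded to S9, which bears a formal positive charge, and O1 on S9 bears a formal negative charge. In the alkyne `CC(C)C[C:8]#[CH:3]`, C3 is the terminal carbon and carries one hydrogen, while C8 carries an isobutyl group through its methylene end.

As drawn, from left to right, this step is a 1,3-dipolar cycloaddition of a sulfine (a thiocarbonyl oxide) to an alkyne.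

The product `CC(C)C[C:8]1=[CH:3][C:7](C)(C)[S:9][O:1]1` is a neutral molecule with a ring of five atoms: C7, S9, O1, C8 and C3. C7-C3 is a new bond that links the carbon end of the sulfine to the terminal carbon of the alkyne. O1-C8 is a new bond that links the oxygen end to the alkyne carbon bearing the isobutyl group. C7-S9 drops to a single bond. C3-C8 drops to a double bond. In the product, C8 bears O1 and the isobutyl group, C3 bears C7 and its hydrogen, and C7 has no hydrogen. S9 and O1 have no formal charge on the product side.

All energies are electronic energies in the gas phase; by reaction energy is meant the difference between the separate, relaxed molecules of the two sides; one set of geometries, optimised at B3LYP-D3(BJ)/def2-SVP, serves both levels. The reaction energy of this step is -60.7 kcal/mol at B3LYP-D3(BJ)/def2-SVP, -49.5 kcal/mol at ωB97M-V/def2-TZVP; that is a shift of +11.2 kcal/mol. In this class, with 679 steps counted, the median shift is +11.6 kcal/mol, with eight of ten between +9.0 kcal/mol and +13.7 kcal/mol; this step is among those counted and lies inside that span. On a further step of the class, the estimate of the reaction energy at ωB97M-V/def2-TZVP is the value at B3LYP-D3(BJ)/def2-SVP plus 11.6 kcal/mol; the margin is 2.6 kcal/mol, as far as that span reaches from the median; that margin is on the change of level alone. Worked on this step, -60.7 kcal/mol plus 11.6 kcal/mol makes -49.1 kcal/mol, where ωB97M-V/def2-TZVP gives -49.5 kcal/mol; the difference, 0.4 kcal/mol, is inside the margin.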